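Notes to self, on one step: `[CH:2]#[N+:7][NH-:8].COc1cccc([C:6]#[CH:4])c1>>COc1cccc(-[c:6]2[nH:8][n:7][cH:2][cH:4]2)c1`.

The forecaster's first thought on seeing these structures was that the closed ring would already be the finished product, so the step should be strongly exothermic. The forecaster concluded that the transition state should lie well before the product geometry and count as early.

The step drawn here, read from left to right, is a 1,3-dipolar cycloaddition of a nitrile imine to an alkyne.

Partner A is `[CH:2]#[N+:7][NH-:8]`, which bears C2, N7 and N8, and partner B is `[CH:4]#[C:6]c1cccc(OC)c1`, which bears C4 and C6.

Reading the drawing: partner A is a chain of three atoms, with a triple bond between C2 and N7, a positive charge on N7 and a negative charge on N8. Partner B has a triple bond between C4 and C6. C4 carries a hydrogen, and C6 carries the aryl ring with the methoxy group in the meta position. Two bonds form, C2-C4 and N8-C6, and in the product they close a five-membered ring of C2, C4, C6, N8 and N7. N8 keeps its hydrogen in the product, and C6 keeps the aryl ring.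

The forecaster reasoned that the dipole was a high-energy one with a small frontier gap to an alkyne, and that the barrier above the weakly bound complex should be low. It reasoned that C2 should carry the largest coefficient in the filled orbital of the dipole. It reasoned that C4 should carry the largest coefficient in the empty orbital of the alkyne, so the C2-C4 contact should be the leading one. The forecaster expected N8-C6 to lag at the carbon bearing the aryl ring. It thought that carbon stabilized by conjugation and harder to reach. Both distances should stay long compared with the final single bonds, with C2-C4 the shorter of the two.

On to the computed path. It crosses a saddle point with a single imaginary frequency of 399i cm-1. Along the path the bonds change in one stage. Of the stretching of the two forming bonds in the imaginary mode, C2-C4 makes up 74%.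

Geometry comes next. The carbon-carbon closure shows C2-C4 measuring 1.42 Å at the product end of the path and C2-C4 measuring 2.31 Å at the transition state. On that distance, the forecast of 2.20 Å for C2-C4 turned out 0.11 Å too short, which counts as a hit. The nitrogen-carbon closure shows N8-C6 measuring 1.37 Å at the product end of the path and N8-C6 measuring 2.50 Å at the transition state. The forecast of 2.55 Å for N8-C6 turned out 0.05 Å too long, which counts as a hit.

Now the energies. Unless something else is named, barriers are counted from the complex of the two partners and given in electronic energy, in the gas phase, at ωB97M-V/def2-TZVP//B3LYP-D3(BJ)/def2-SVP. One set of structures, the saddle point and the minima on both sides as optimised at B3LYP-D3(BJ)/def2-SVP, gives a barrier in electronic energy above the complex of the two partners in the gas phase of 13.0 kcal/mol at B3LYP-D3(BJ)/def2-SVP, 13.7 kcal/mol at B3LYP-D3(BJ)/def2-TZVP, 14.2 kcal/mol at M06-2X/6-311+G(d,p), 12.6 kcal/mol at PBE0-D3(BJ)/def2-TZVP and 14.3 kcal/mol at ωB97M-V/def2-TZVP. The blind forecast of 11.0 kcal/mol for the barrier in electronic energy above the complex of the two partners at ωB97M-V/def2-TZVP//B3LYP-D3(BJ)/def2-SVP in the gas phase turned out 3.3 kcal/mol too low.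

Each partner has to distort to reach the saddle point, and the electronic distortion energy of partner A at B3LYP-D3(BJ)/def2-SVP in the gas phase, 9.6 kcal/mol, is larger than that of partner B, 6.0 kcal/mol. Against that stands an electronic interaction energy of -10.2 kcal/mol between the two distorted partners at the transition state at B3LYP-D3(BJ)/def2-SVP in the gas phase. Past the saddle point, the path ends with a -105.8 kcal/mol reaction energy at ωB97M-V/def2-TZVP//B3LYP-D3(BJ)/def2-SVP in the gas phase, in electronic energy, between the minima at the two ends of the path.

Last item for these notes: the bonding at the saddle point. By bond order is meant the Wiberg bond order in the IAO basis, by charge the IAO charge, at B3LYP-D3(BJ)/def2-SVP. The two new contacts carry a C2-C4 bond order of 0.24 at the transition state and an N8-C6 bond order of 0.17. Among the bonds that partners bring along, the same structure has an N7-N8 bond order of 1.50, a C2-N7 bond order of 2.14 and a C4-C6 bond order of 2.59. C2-C4 has covered 18% of the way to its product bond order, and N8-C6 has covered 13% of the way to its product bond order. On average the two forming bonds stand at 15% of their change in bond order. As for where the saddle point stands on the path, the blind forecast that the transition state would be early holds: the saddle point is early.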